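`C[Si](C)(C)C[B:9](C)[CH2:6][C:1]#[N:5]`

A: Boron, B9, carries three carbon groups in the reactant: a methyl group, a trimethylsilylmethyl group and the methylene C6. That methylene is bonded to C1, the carbon of the cyano group, and N5 is the terminal nitrogen. The step as drawn is `C[Si](C)(C)C[B:9](C)[CH2:6][C:1]#[N:5]>>C[Si](C)(C)C[B:9](C)[N:5]=[C:1]=[CH2:6]`.

B: Which bonds change as drawn?

A: B9-N5 forms and B9-C6 breaks. C6 keeps C1, and C1 keeps N5. In the drawn product, C6-C1 gains double-bond character, C1-N5 is drawn double, and C6 is a terminal methylene. The methyl and trimethylsilylmethyl groups stay on B9 at both ends.

A: As drawn, from left to right, this step is a 1,3 shift of boron from carbon to nitrogen in alpha-boryl nitriles.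

B: Then boron has two carbon groups and N5 as neighbours in the product. How high is the saddle point between these two ends? From which starting point is that height counted? And what becomes of the number when the level of theory is changed on the same structures?

A: Take the height. For everything here, energies are given in electronic energy at ωB97M-V/def2-TZVP//B3LYP-D3(BJ)/def2-SVP in the gas phase and a barrier is counted from the reactant at its lowest located minimum, unless something else is named. The calculation gives a 31.1 kcal/mol barrier at ωB97M-V/def2-TZVP//B3LYP-D3(BJ)/def2-SVP in the gas phase, in electronic energy, above the reactant at its lowest located minimum.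

B: This step has one molecule on the left. Its path also starts at a minimum of its own. What is the count from there?

A: From that starting point the step has a 31.1 kcal/mol barrier at ωB97M-V/def2-TZVP//B3LYP-D3(BJ)/def2-SVP in the gas phase, in electronic energy, above the minimum at the reactant end of the path.

B: Now the levels, on the same geometries. What does each one give?

A: Side by side, keeping the structures of the saddle point and of the minima on both sides as B3LYP-D3(BJ)/def2-SVP gave them, the barrier in electronic energy above the reactant at its lowest located minimum in the gas phase is 31.5 kcal/mol at B3LYP-D3(BJ)/def2-SVP, 33.0 kcal/mol at B3LYP-D3(BJ)/def2-TZVP, 32.8 kcal/mol at ωB97X-D/def2-TZVP and 31.1 kcal/mol at ωB97M-V/def2-TZVP.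

B: And the shifts against the level that produced the geometries?

A: For the hybrid functional with the bigger basis, with B3LYP-D3(BJ)/def2-SVP as the reference, B3LYP-D3(BJ)/def2-TZVP//B3LYP-D3(BJ)/def2-SVP gives a barrier, counted from the reactant at its lowest located minimum, that is 1.5 kcal/mol higher, in electronic energy in the gas phase. For the other functional, with B3LYP-D3(BJ)/def2-SVP as the reference, ωB97X-D/def2-TZVP//B3LYP-D3(BJ)/def2-SVP gives a barrier, counted from the reactant at its lowest located minimum, that is 1.3 kcal/mol higher, in electronic energy in the gas phase.

B: Where does the step lead once boron sits on N5?

A: The step shows a -4.3 kcal/mol reaction energy at B3LYP-D3(BJ)/def2-SVP in the gas phase, in electronic energy, between the minima at the two ends of the path. It also shows a 2.2 kcal/mol reaction energy at ωB97M-V/def2-TZVP//B3LYP-D3(BJ)/def2-SVP in the gas phase, in electronic energy, between the minima at the two ends of the path.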